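Which bonds are lost when this lactone comes apart, and what stands on each side?

Start with the groups on the reacting atoms in `CC(C)(C)[C@@H:7]1[O:6][C:8](=O)[C:9]1(C)C>>CC(C)(C)[CH:7]=[O:6].C[C:9](C)=[C:8]=O`. C7 carries a tert-butyl group and one hydrogen, C9 carries two methyl groups, and C8 carries a carbonyl oxygen.

As drawn, from left to right, this step is a [2+2] cycloreversion of a beta-lactone to a ketene and a carbonyl compound.

On the left stands a single molecule, a beta-lactone whose ring has four atoms. Within that ring, O6 is joined to C7 and C8, and C9 is joined to C7 and C8. C7 is drawn as a stereocentre, the one stereocentre of the molecule.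

On the right stand two separate molecules. One is an aldehyde, with C7 as its carbonyl carbon and O6 as its carbonyl oxygen. The other is dimethylketene, with C9 as the carbon bearing the two methyl groups and C8 as the carbon between C9 and the oxygen.

Two ring bonds are gone on the product side: C9-C7 breaks and O6-C8 breaks. No pair of atoms that stands unbonded on the left is bonded on the right. C7-O6 rises to a double bond, and C9-C8 rises to a double bond.

A reaction energy is the difference between the separate, relaxed molecules of the two sides; the comparison is of electronic energies in the gas phase; the geometries come from B3LYP-D3(BJ)/def2-SVP and stay the same at both levels. This step's reaction energy reads 31.4 kcal/mol at B3LYP-D3(BJ)/def2-SVP and 25.3 kcal/mol at B3LYP-D3(BJ)/def2-TZVP; the shift is -6.1 kcal/mol. Over 167 counted steps of this class, the shift has its median at -5.9 kcal/mol; -7.3 kcal/mol to -5.4 kcal/mol holds eight of ten; among those counted, this step lies inside that span. Given a further step of the class, the class's rule gives that step's reaction energy at B3LYP-D3(BJ)/def2-TZVP as the one at B3LYP-D3(BJ)/def2-SVP less 5.9 kcal/mol, allowing 1.4 kcal/mol, as far as that span reaches from the median; it is the shift's spread that the margin measures: how near either level comes to the true value is another matter. Worked on this step, 31.4 kcal/mol less 5.9 kcal/mol makes 25.5 kcal/mol, against 25.3 kcal/mol at B3LYP-D3(BJ)/def2-TZVP, a gap of 0.2 kcal/mol, inside the margin. This step's reaction energy is better taken from ωB97M-V/def2-TZVP, which on the same geometries gives +33.2 kcal/mol.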